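`C[S@:4](=[O:8])[CH2:2]/[CH:9]=[CH:1]/c1cc(F)cc(F)c1`

Read from the structures, the sulfur S4 carries a methyl group, a doubly bonded oxygen O8 and the methylene carbon C2. C2 is joined to C9, and C9 is double-bonded to C1, which bears one hydrogen and a phenyl ring with fluorine at both meta positions. The step as drawn is `C[S@:4](=[O:8])[CH2:2]/[CH:9]=[CH:1]/c1cc(F)cc(F)c1>>C[S:4][O:8][C@H:1](c1cc(F)cc(F)c1)[CH:9]=[CH2:2]`. As drawn, from left to right, this step is a [2,3]-sigmatropic rearrangement of an allylic sulfoxide or selenoxide (the Mislow-Evans type). The reactant is an allylic sulfoxide, and its sulfur is drawn as a stereocentre. The product is a sulfenate ester, with S4 bonded to the methyl group and O8 alone. Between these two structures, C1-O8 forms at the carbon that bears the aryl ring, and C2-S4 breaks at the methylene end. C1-C9 drops to a single bond, C9-C2 rises to a double bond, and S4-O8 drops to a single bond. In the product, C1 is a stereocentre that holds O8, the aryl ring, a hydrogen and a vinyl group made up of C9 and C2. At the saddle point the reacting atoms form a ring of five atoms. A solvent model enters by single points alone, on the geometries optimised in the gas phase; one level serves throughout, B3LYP-D3(BJ)/def2-SVP, and the energies are electronic; barriers are heights above the reactant at its lowest located minimum. From the gas phase to a conductor-like polarizable continuum model of acetonitrile this step's barrier goes from 12.3 kcal/mol to 15.4 kcal/mol: a change of +3.1 kcal/mol. With 157 steps of this class counted, the median shift of the barrier is +2.8 kcal/mol; eight of ten lie between +1.9 kcal/mol and +3.4 kcal/mol; this step is one of the counted; it lies within that span. As for a further step of this class, to get the barrier in the conductor-like model of acetonitrile, add 2.8 kcal/mol to the one in the gas phase; the margin that goes with the estimate is 0.9 kcal/mol (so far does the span reach from its median); no error of a continuum model is in that margin, only the spread of the shift. With this step's own numbers the rule reads 12.3 kcal/mol plus 2.8 kcal/mol, or 15.1 kcal/mol; the calculation in the conductor-like model of acetonitrile gives 15.4 kcal/mol, a distance of 0.3 kcal/mol, inside the margin; the barrier in the gas phase, left as it is, lies 3.1 kcal/mol from the value computed in the conductor-like model of acetonitrile. B3LYP-D3(BJ)/def2-SVP puts this step's gas-phase barrier too low: on the same geometries ωB97M-V/def2-TZVP gives 25.3 kcal/mol.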